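What sits on the reacting atoms as drawn? The nitrone `CC/[CH:6]=[N+:1](/C)[O-:4]` has a double bond between C6 and N1, with a formal positive charge on N1 and a formal negative charge on O4. N1 carries a methyl group, and C6 carries an ethyl group and one hydrogen. The alkyne `c1coc(C[C:2]#[CH:8])n1` has its triple bond between C2 and C8. C8 bears only a hydrogen. C2 bears a methylene group, and that methylene links it to a five-membered oxazole ring at the ring carbon between oxygen and nitrogen.

In how many ways can the two molecules join? There are two ways, and each closes a ring through C6, N1, O4 and both alkyne carbons. Each way makes one carbon-carbon bond and one carbon-oxygen bond, and the two ways differ in which alkyne carbon goes where. On the substituted carbon at carbon path, C6-C2 forms and O4-C8 forms: `CC/[CH:6]=[N+:1](/C)[O-:4].c1coc(C[C:2]#[CH:8])n1>>CC[C@@H:6]1[N:1](C)[O:4][CH:8]=[C:2]1Cc1ncco1`. The ring of its product `CC[C@H:6]1[C:2](Cc2ncco2)=[CH:8][O:4][N:1]1C` has five atoms, and the oxazolylmethyl group stands on the ring carbon bonded to C6. On the substituted carbon at oxygen path, C6-C8 forms and O4-C2 forms: `CC/[CH:6]=[N+:1](/C)[O-:4].c1coc(C[C:2]#[CH:8])n1>>CC[C@@H:6]1[N:1](C)[O:4][C:2](Cc2ncco2)=[CH:8]1`. In its product `CC[C@H:6]1[CH:8]=[C:2](Cc2ncco2)[O:4][N:1]1C` the oxazolylmethyl group stands on the ring carbon bonded to O4. In either product C6-N1 drops to a single bond and C2-C8 stands as a double bond.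

Which path should have the lower barrier? The forecaster thought that the oxazolylmethyl group would act on C2 much like an alkyl group. It reasoned that this group and the ethyl group on C6 would stay apart when C2 joins O4. It thought that C6 and C8 would pair the largest frontier orbital coefficients. The forecaster expected that the two groups would brush past one another on the other path. The forecaster expected that the substituted carbon at oxygen path would have the lower barrier.

What follows is electronic energy at ωB97M-V/def2-TZVP on geometries from B3LYP-D3(BJ)/def2-SVP in the gas phase, with each barrier counted from the separated molecules, wherever nothing else is named. The blind forecast that the substituted carbon at oxygen path would have the lower barrier does not hold: the barrier in electronic energy above the separated molecules at ωB97M-V/def2-TZVP//B3LYP-D3(BJ)/def2-SVP in the gas phase on the substituted carbon at carbon path, 12.9 kcal/mol, and that on the substituted carbon at oxygen path, 12.2 kcal/mol, are about the same.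

What gap separates the two barriers? The barrier in electronic energy above the separated molecules at ωB97M-V/def2-TZVP//B3LYP-D3(BJ)/def2-SVP in the gas phase of the substituted carbon at oxygen path and that of the substituted carbon at carbon path lie 0.7 kcal/mol apart, which counts as about the same. The substituted carbon at oxygen path and the substituted carbon at carbon path lie too close to name a winner.

What do the reacting atoms look like at the top of each path? On both paths they form a ring of five atoms at the transition state. One saddle point shows 2.19 Å for C6-C2 and 2.11 Å for O4-C8 at the transition state of the substituted carbon at carbon path. The other has 2.19 Å for C6-C8 and 2.16 Å for O4-C2 at the transition state of the substituted carbon at oxygen path.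

The next question concerns bond orders, and by bond order is meant the Wiberg bond order in the IAO basis, at B3LYP-D3(BJ)/def2-SVP. How far have the forming bonds come at the two saddle points? In the calculation, the mean share of their change in bond order that the two forming bonds have made at the transition state of the substituted carbon at carbon path, 32%, and that at the transition state of the substituted carbon at oxygen path, 30%, are about the same. As for the place of the saddle point along the path, the transition state is early in both paths.

How evenly do the two forming bonds share their change on each path? Here the synchronicity at the transition state of the substituted carbon at carbon path, 0.95, is larger than that at the transition state of the substituted carbon at oxygen path, 0.89.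

How do the two products compare with the separated molecules? The computed answer is that the reaction energy in electronic energy between the separate, relaxed molecules of the two sides at ωB97M-V/def2-TZVP//B3LYP-D3(BJ)/def2-SVP in the gas phase on the substituted carbon at oxygen path, -52.2 kcal/mol, is lower than that on the substituted carbon at carbon path, -49.9 kcal/mol.

What do the barriers look like with the method used for the geometries? On that count, the barrier in electronic energy above the separated molecules at B3LYP-D3(BJ)/def2-SVP in the gas phase on the substituted carbon at carbon path, 7.5 kcal/mol, and that on the substituted carbon at oxygen path, 7.6 kcal/mol, are about the same.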